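Before any energy, take only what is drawn: `CCC/[CH:1]=[CH:4]\[CH2:5][O:8][C:2]#[N:9]>>CCC[C@H:1]([CH:4]=[CH2:5])[N:9]=[C:2]=[O:8]`. On the left, C1 carries a propyl chain and is joined by a double bond to C4. Next to C4 stands C5, a methylene end, which holds O8, and O8 bears the cyano group, C2 with N9. On the right, C1 holds N9 and a vinyl group, and C2 stands between N9 and O8. So N9-C1 forms and O8-C5 breaks. C4-C1 drops to a single bond and C2-N9 from a triple to a double bond, while C5-C4 and C2-O8 each rise to a double bond. At the transition state the reacting atoms form a ring of six atoms.

As drawn, from left to right, this step is a [3,3]-sigmatropic rearrangement of an allylic cyanate or thiocyanate to an isocyanate or isothiocyanate.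

How high is the climb to that ring? And can any single figure claim the name of barrier, or does the answer depend on what is counted and how? A figure means nothing until its terms are fixed. The level here is ωB97M-V/def2-TZVP//B3LYP-D3(BJ)/def2-SVP in the gas phase and the kind of energy electronic energy, save where another is named; a barrier is measured from the reactant at its lowest located minimum.

What does the bare climb come to? The calculation gives a barrier above the reactant at its lowest located minimum, in electronic energy at ωB97M-V/def2-TZVP//B3LYP-D3(BJ)/def2-SVP in the gas phase that comes to 18.8 kcal/mol. Does that survive the vibrations? Zero-point energy brings a barrier above the reactant at its lowest located minimum, in electronic energy with zero-point energy at ωB97M-V/def2-TZVP//B3LYP-D3(BJ)/def2-SVP in the gas phase that comes to 17.5 kcal/mol. Enthalpy is the next kind to check, and here we find a barrier above the reactant at its lowest located minimum, in enthalpy at ωB97M-V/def2-TZVP//B3LYP-D3(BJ)/def2-SVP in the gas phase that comes to 17.2 kcal/mol.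

The free energy of activation is the difference in Gibbs free energy between the transition state and the reactant. In the harmonic treatment there stands a barrier above the reactant at its lowest located minimum, in free energy (harmonic, 1 atm) at ωB97M-V/def2-TZVP//B3LYP-D3(BJ)/def2-SVP in the gas phase that comes to 18.4 kcal/mol. What of the low modes? Treated after Grimme, they yield a barrier above the reactant at its lowest located minimum, in free energy (low modes after Grimme, 1 atm) at ωB97M-V/def2-TZVP//B3LYP-D3(BJ)/def2-SVP in the gas phase that comes to 17.9 kcal/mol. Does the standard state count as well? The harmonic treatment at the other standard state has a barrier above the reactant at its lowest located minimum, in free energy (harmonic, 1 M) at ωB97M-V/def2-TZVP//B3LYP-D3(BJ)/def2-SVP in the gas phase that comes to 18.4 kcal/mol. With the low modes after Grimme, the same switch yields a barrier above the reactant at its lowest located minimum, in free energy (low modes after Grimme, 1 M) at ωB97M-V/def2-TZVP//B3LYP-D3(BJ)/def2-SVP in the gas phase that comes to 17.9 kcal/mol.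

A sceptic still has to ask whether all this is tied to one level of theory. Keeping the structures of the saddle point and of the minima on both sides as B3LYP-D3(BJ)/def2-SVP gave them, the barrier in electronic energy above the reactant at its lowest located minimum in the gas phase is 15.1 kcal/mol at B3LYP-D3(BJ)/def2-SVP, 21.2 kcal/mol at M06-2X/def2-TZVP, 16.0 kcal/mol at PBE0-D3(BJ)/def2-TZVP, 21.4 kcal/mol at ωB97X-D/def2-SVP and 18.8 kcal/mol at ωB97M-V/def2-TZVP.

How far does each of these stand from the level that supplied the geometries? Take them one at a time. In electronic energy in the gas phase, the change from B3LYP-D3(BJ)/def2-SVP to M06-2X/def2-TZVP//B3LYP-D3(BJ)/def2-SVP raises the barrier, counted from the reactant at its lowest located minimum, by 6.1 kcal/mol. Next, in electronic energy in the gas phase, the change from B3LYP-D3(BJ)/def2-SVP to PBE0-D3(BJ)/def2-TZVP//B3LYP-D3(BJ)/def2-SVP moves the barrier, counted from the reactant at its lowest located minimum, by 0.9 kcal/mol, which counts as about the same. And then, in electronic energy in the gas phase, the change from B3LYP-D3(BJ)/def2-SVP to ωB97X-D/def2-SVP//B3LYP-D3(BJ)/def2-SVP raises the barrier, counted from the reactant at its lowest located minimum, by 6.3 kcal/mol.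

Where does the step lead?

The path has a -27.7 kcal/mol reaction energy between the minima at the two ends of the path, in electronic energy at B3LYP-D3(BJ)/def2-SVP in the gas phase.

The step shows a -24.4 kcal/mol reaction energy between the minima at the two ends of the path, in electronic energy at ωB97M-V/def2-TZVP//B3LYP-D3(BJ)/def2-SVP in the gas phase.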